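As drawn in `Fc1ccccc1[C@@H:6]1[CH:5]=[CH:8][CH2:7]1>>Fc1ccccc1/[CH:6]=[CH:5]/[CH:8]=[CH2:7]`, one substituent stands on the four labelled carbons: an ortho-fluorophenyl group on C6. The step drawn here, read from left to right, is an electrocyclic ring opening of a cyclobutene.

The reactant `Fc1ccccc1[C@@H:6]1[CH:5]=[CH:8][CH2:7]1` holds a ring of four carbons, closed in the sequence C6, C5, C8, C7 and back to C6. C6 is the saturated ring carbon that carries the aryl group. It also bears one hydrogen and has ring bonds to C5 and C7, and these four different neighbours make it a stereocentre. C5 and C8 are the two alkene carbons of the ring, joined by a double bond, and each bears one hydrogen. C7 is a methylene carbon bonded to C8 and to C6. The fluorine sits on the benzene ring at the carbon next to the one that carries C6. Neither the fluorine nor any benzene ring carbon is labelled, and no bond of the benzene ring stands among those that change.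

One molecule goes to one molecule, and no second partner is drawn. C6-C7 breaks, which opens the ring. C6-C5 rises to a double bond. C8-C7 rises to a double bond. C5-C8 drops to a single bond.

The product `[CH2:7]=[CH:8]/[CH:5]=[CH:6]/c1ccccc1F` is an open-chain conjugated diene with the same atoms as the reactant. C6 now bears the aryl group and one hydrogen as an alkene carbon, and it is no stereocentre. The aryl group and C8 are drawn trans across the new C6-C5 double bond. C7 is now the methylene end of the chain.

Geometries from B3LYP-D3(BJ)/def2-SVP; on them electronic energies in the gas phase, barriers from the reactant at its lowest located minimum. This step's barrier is 27.4 kcal/mol at B3LYP-D3(BJ)/def2-SVP and 25.3 kcal/mol at B3LYP-D3(BJ)/def2-TZVP: it moves by -2.1 kcal/mol. Its class, 208 steps computed alike, has a median of -2.1 kcal/mol for that change, with eight of ten from -2.4 kcal/mol to -1.6 kcal/mol: this step lies inside that span. A next step of this class computed alike: its barrier at B3LYP-D3(BJ)/def2-SVP plus the class's median, give or take 0.5 kcal/mol, is what to expect at B3LYP-D3(BJ)/def2-TZVP: it held in eight of ten or more of these steps. Held against this step: the sum, 25.3 kcal/mol, lies 0.0 kcal/mol from the barrier at B3LYP-D3(BJ)/def2-TZVP, 25.3 kcal/mol: inside the allowance.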